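How high is the barrier on this step? I start from the drawing.

`CCN1CCC(Cc2ccc([C:2](CCN(C)C)=[O:5])cc2)CC1.[IrH+:6]<-1<-2<-3<-4<-5([O:7]CC[NH:3]5C)<-[c]5(C)[c]4(C)[c]3([c-]1([c]52C)C)C>>CCN1CCC(Cc2ccc([C@H:2](CCN(C)C)[OH:5])cc2)CC1.[Ir+:6]1<-2<-3<-4<-5(<-[c]6(C)[c]2(C)[c]5([c-]3(C)[c]46C)C)[O:7]CC[N:3]1C`

The step is the reduction of a carbonyl group by an iridium hydride and the amine bound beside it. I keep that in view. The structures and energies are those of OrbMol v2, a neural network potential. Now I read the metal. Ir6 holds H6, O7 and N3. The ligands of Ir6 at the start include pentamethylcyclopentadienyl and an amino alkoxide. An arrow shows a ligand atom that lends electrons to the metal, and arrows from neighbouring carbons stand together for one side-on hold. The charges drawn on the metal and on its ring cancel, and the complex is neutral. N3 carries H3 and a methyl group, and an ethylene bridge joins it to O7. Then I read the other partner. C2 carries O5, an aryl ring and a chain that ends in a dimethylamino group. A methylene link joins that ring to a piperidine ring with an ethyl group on its nitrogen. At the start and at the end the two drawn molecules lie together as a single complex. By the drawing, C2-H6 and O5-H3 form, and Ir6-H6 and N3-H3 break.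

The forecaster saw the drawing, the kind of step, the method and a note on the starting form, but no number. The forecaster took the hydride on the metal as strongly donating, with the electron-rich ring ligand and the alkoxide pushing density onto iridium, and took the proton on N3 as acidic through its coordination to the metal. It pictured one concerted outer-sphere transfer, with O5 accepting a hydrogen bond from N3-H3 while C2 sat under H6. It reckoned that the starting minimum already held that contact, which cost the step some of its ease. It judged C2 less electrophilic than in a simple aldehyde, as the aryl ring conjugated with the carbonyl, and it kept the amine chain away from the metal, with a favourable contact between the aromatic ring and the methylated ligand. It expected the hydride to lead and the proton to lag, with a saddle point early to middling, as iridium-hydride bonds are strong, but it had that reasoning backwards, since a strong breaking bond favours a later saddle point. It settled on a fairly low barrier, a gently stretched Ir6-H6 and a C2-H6 still long.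

Now I open the calculation. OrbMol v2 was fitted to ωB97M-V/def2-TZVPD, and a small network trained at that level on similar steps corrected the electronic energies. Electronic energies hold no zero-point energy, and a hydrogen moves in this step. Gas-phase electronic energy is meant, measured from the starting form. The path crosses a saddle point 21.3 kcal/mol above the start. The barrier is counted from one arrangement and conformer of the partners, and a lower one may exist. For the barrier the guess stood at 9.0 kcal/mol, 12.3 kcal/mol too low. End minus start is -0.2 kcal/mol, too little to call one the lower. The aromatic ring on C2 faces the ring ligand of Ir6, and the opposite arrangement was not computed.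

Now the geometry. Ir6-H6 runs from 1.60 Å in the reactant form to 1.94 Å at the transition state. On Ir6-H6 in the transition state the forecaster gave 1.72 Å, which is 0.22 Å too short. C2-H6 moves from 1.28 Å at the saddle point to 1.10 Å in the product form. For C2-H6 in the transition structure the guess came to 1.65 Å, 0.37 Å too long. The angle Ir6-H6-C2 measures 152° at the saddle point. At the saddle point the hydride lies nearer to carbon than to the metal but still bridges both, and the proton is on the move. I turn to the proton. N3-H3 runs from 1.02 Å in the reactant form to 1.11 Å in the transition structure. O5-H3 is 0.98 Å in the product form. The saddle-point length of O5-H3 is left out, as the method fixes it less well. The carbonyl comes next. O5-C2 is 1.22 Å in the reactant form, 1.32 Å in the transition structure and 1.41 Å in the product form. The chelate comes last. Ir6-N3 moves from 2.15 Å in the reactant form to 2.11 Å at the saddle and to 1.96 Å in the product form. Ir6-O7 moves from 2.07 Å in the reactant form to 2.02 Å at the transition state and to 1.97 Å in the product form. Only this step of the cycle was calculated.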